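Which groups sit on the reacting atoms? The reaction as drawn is `[CH2:3]=[NH+:2][CH2-:4].CC/[CH:5]=[CH:6]/C>>CC[C@@H:5]1[CH2:4][NH:2][CH2:3][C@H:6]1C`. In the dipole `[CH2:3]=[NH+:2][CH2-:4]` both ends are bare methylene groups: C3 is double-bonded to N2, C4 carries the formal negative charge, and N2 carries the formal positive charge and one hydrogen. In the alkene `CC/[CH:5]=[CH:6]/C` the double bond joins C5 and C6, each with one hydrogen; an ethyl group stands on C5 and a methyl group on C6, trans across the bond.

Which bonds must change? Two bonds form, C3-C6 and C4-C5. C3-N2 and C6-C5 each drop to a single bond. The new ring has five atoms, in the sequence N2, C3, C6, C5, C4, and N2 ends up as a neutral nitrogen that keeps its hydrogen.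

Where do the two paths part? Both make these same bonds from the same two molecules, and they go by different names. Path 1 passes through an endo transition state and path 2 through an exo one, with the methyl group on the alkene as the reference. As drawn, path 1 ends in `CC[C@H:5]1[CH2:4][NH:2][CH2:3][C@@H:6]1C` and path 2 in `CC[C@@H:5]1[CH2:4][NH:2][CH2:3][C@H:6]1C`, but these are mirror images, and each path gives both.

What should this difference do to the barriers? The forecaster reasoned that the bare dipole ends and the single hydrogen on N2 would give the dipole side nothing to tell the paths apart. It thought that the alkyl groups would offer no pi system to interact with the dipole. It reasoned that the trans alkene would turn one alkyl group toward the dipole on either path. The forecaster judged that any difference in contact between methyl and ethyl would be minute. The forecaster expected that the two barriers would come out about the same.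

Now the barriers. Energies are given in electronic energy at ωB97M-V/def2-TZVP//B3LYP-D3(BJ)/def2-SVP in the gas phase and a barrier is counted from the separated molecules, unless something else is named. The blind forecast that the two barriers would come out about the same holds: the barrier in electronic energy above the separated molecules at ωB97M-V/def2-TZVP//B3LYP-D3(BJ)/def2-SVP in the gas phase on path 1, 2.5 kcal/mol, and that on path 2, 2.5 kcal/mol, are about the same.

How far apart do the two paths stand? The barrier in electronic energy above the separated molecules at ωB97M-V/def2-TZVP//B3LYP-D3(BJ)/def2-SVP in the gas phase of path 2 and that of path 1 lie 0.0 kcal/mol apart, which counts as about the same. Path 2 and path 1 lie too close to name a winner.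

What does each path come to once the ring has closed? The reaction energy in electronic energy between the separate, relaxed molecules of the two sides at ωB97M-V/def2-TZVP//B3LYP-D3(BJ)/def2-SVP in the gas phase on path 1, -71.5 kcal/mol, and that on path 2, -71.5 kcal/mol, are about the same.

What do the two transition states look like? On both paths the reacting atoms form a ring of five atoms, endo on path 1 and exo on path 2. The bond orders are of Wiberg's kind, in the IAO basis and the charges are IAO charges, at B3LYP-D3(BJ)/def2-SVP. Along the reaction path, the transition state is early in both paths.

How do the two new bonds share the work? At the transition state of path 1, C3-C6 and C4-C5 are about equally far along, and C4-C5 and C3-C6 are about equally far along at the transition state of path 2. Beyond each path's own pair of bonds, the two paths are about the same in the mean share of their change in bond order that the two forming bonds have made, the charge on C3, the charge on C4, the charge on C6, the charge on C5 and the synchronicity, all at the transition state.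

What happens when the energies come from the geometry optimisation itself? The barrier in electronic energy above the separated molecules at B3LYP-D3(BJ)/def2-SVP in the gas phase on path 1, 0.2 kcal/mol, and that on path 2, 0.1 kcal/mol, are about the same.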